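`CC(C)[C@H:1]([CH:4]=[CH2:8])[N+:7](C)(C)[O-:9]>>CC(C)/[CH:1]=[CH:4]/[CH2:8][O:9][N:7](C)C`

`C[N+:7](C)([C@@H:1](C1CCC1)[CH:4]=[CH2:8])[O-:9]>>C[N:7](C)[O:9][CH2:8]/[CH:4]=[CH:1]/C1CCC1`

Read from left to right, both reactions drawn here are of one class: each is a [2,3]-Meisenheimer rearrangement of an allylic amine oxide.

In both reactions the nitrogen N7 carries two methyl groups and the oxygen O9, with a formal positive charge on N7 and a formal negative charge on O9. The remaining substituent on N7 is C1, a saturated stereocentre that bears one hydrogen and a vinyl unit made of C4 and the terminal methylene C8. In the same step C8-O9 forms and C1-N7 breaks, while C8-C4 drops to a single bond and C4-C1 rises to a double bond. The bond between nitrogen and oxygen stays in place. The one group changed from one member to the other stands directly on C1, a reacting atom that loses its bond to N7. The isopropyl member carries an isopropyl group, attached through a carbon that bears two methyl groups. The cyclobutyl member carries a cyclobutyl group, a saturated ring of four carbon atoms attached through one of them. Each product is a neutral hydroxylamine ether with an allyl chain on oxygen: O9 links N7 to the methylene C8, and the new double bond between C4 and C1 is drawn trans, with the isopropyl or cyclobutyl group on C1.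

For either member a barrier is the height above the reactant at its lowest located minimum; each structure is the one optimised at B3LYP-D3(BJ)/def2-SVP, whatever the level of its energy; two barriers that lie 1.0 kcal/mol or less apart count as too close to call; the barriers are given in electronic energy, in the gas phase. The barriers at M06-2X/def2-TZVP are 21.3 kcal/mol for the isopropyl member and 22.5 kcal/mol for the cyclobutyl member, a gap of 1.2 kcal/mol with the isopropyl member as the lower. The isopropyl member's barrier stands at 20.1 kcal/mol and the cyclobutyl member's at 21.3 kcal/mol at ωB97M-V/def2-TZVP; between the two lies a gap of 1.2 kcal/mol, the isopropyl member being the lower. The change from M06-2X/def2-TZVP to ωB97M-V/def2-TZVP moves the isopropyl member's barrier by -1.2 kcal/mol and the cyclobutyl member's by -1.2 kcal/mol; the gap, the cyclobutyl member's barrier less the isopropyl member's, stays at +1.2 kcal/mol: unchanged to the tenth. Over 128 counted pairs, made of 81 reactions of this class, the same change of level moves a barrier by 1.5 kcal/mol in the median and a pair's gap by 0.2 kcal/mol, sizes without sign; eight of ten gaps move by 1.0 kcal/mol or less; of the 80 pairs with a called gap at M06-2X/def2-TZVP the order is the same at ωB97M-V/def2-TZVP for 77, the other way round for none and too close to call for 3; the class's count takes in this pair too. If a further pair of this class is in question, the estimate of the gap at ωB97M-V/def2-TZVP is the gap at M06-2X/def2-TZVP, to within 1.0 kcal/mol in eight cases of ten; the barriers themselves move at least twice as far: 1.5 kcal/mol in the median against 0.2 kcal/mol; what is counted is what the change of level does to a pair's gap, not the error of either level. For this pair the gap's move is 0.0 kcal/mol: within the 1.0 kcal/mol that covers eight cases of ten; the order of the two holds, with the isopropyl member the lower at M06-2X/def2-TZVP as at ωB97M-V/def2-TZVP.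

How often such an estimate holds was counted on some computed cases of the class; for further cases it may hold less often.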